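The bonds to name are those of `CCC[C:2](=[O:1])[N:9](C)[SiH:8](C)C>>CCC/[C:2]([O:1][SiH:8](C)C)=[N:9]\C`: Si8-O1 forms and Si8-N9 breaks. In the same step, C2-O1 drops to a single bond and N9-C2 rises to a double bond. Si8 carries two methyl groups and a hydrogen, N9 keeps its methyl group, and C2 keeps its propyl chain. O1 and N9 both stay on C2, and Si8 is the atom that changes its partner. As drawn, from left to right, this step is a 1,3-shift of a silyl group from nitrogen to oxygen.

Where do the structures of this step come from? The saddle point and the minima on both sides were optimised at B3LYP-D3(BJ)/def2-SVP in the gas phase. Every other level here is a single point on those structures. Two numbers are then open for each level: the barrier for carrying Si8 across from N9 to O1, and the energy between the two ends of the step.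

What does a change of level do to the barrier of this one saddle point? Unless something else is named, an energy here is an electronic energy at B3LYP-D3(BJ)/def2-SVP in the gas phase, and a barrier is counted from the reactant at its lowest located minimum. Take the level that keeps the basis set and replaces the functional: in electronic energy in the gas phase, the change from B3LYP-D3(BJ)/def2-SVP to ωB97X-D/def2-SVP//B3LYP-D3(BJ)/def2-SVP moves the barrier, counted from the reactant at its lowest located minimum, by 0.1 kcal/mol, which counts as about the same.

How high is the barrier itself at each level? The order runs from the geometry's own level to the second basis set, and then to the second functional. The barrier in electronic energy above the reactant at its lowest located minimum in the gas phase, always with the saddle point and the minima on both sides as optimised at B3LYP-D3(BJ)/def2-SVP, comes to 17.3 kcal/mol at B3LYP-D3(BJ)/def2-SVP, 16.3 kcal/mol at B3LYP-D3(BJ)/def2-TZVP and 17.4 kcal/mol at ωB97X-D/def2-SVP.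

What separates the two ends of the step, the reactant with Si8 on N9 and the product with Si8 on O1? The calculation arrives at a 5.9 kcal/mol reaction energy in electronic energy between the reactant and the product, each at its lowest located minimum at B3LYP-D3(BJ)/def2-SVP in the gas phase. Beside it stands a 3.9 kcal/mol reaction energy in electronic energy between the reactant and the product, each at its lowest located minimum at B3LYP-D3(BJ)/def2-TZVP//B3LYP-D3(BJ)/def2-SVP in the gas phase. Closing the series comes a 7.1 kcal/mol reaction energy in electronic energy between the reactant and the product, each at its lowest located minimum at ωB97X-D/def2-SVP//B3LYP-D3(BJ)/def2-SVP in the gas phase.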